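`COc1ccc([CH:6]=[N+:5]=[N-:7])cc1.Cl[C:1]#[CH:2]`

Which bonds have to be made and broken among C6, N5, N7, C1 and C2 in `COc1ccc([CH:6]=[N+:5]=[N-:7])cc1.Cl[C:1]#[CH:2]>>COc1ccc([C@@H:6]2[N:5]=[N:7][C:1](Cl)=[CH:2]2)cc1`?

As drawn, from left to right, this step is a 1,3-dipolar cycloaddition of a diazo compound to an alkyne.

C6-C2 and N7-C1 have to be made, and these are the two new bonds of the step. No bond between the labelled atoms breaks outright. C6-N5 drops to a single bond. C2-C1 is drawn triple in the alkyne and double in the product. N5-N7 is drawn double on both sides of the arrow.

What are the two molecules that meet? The diazo compound `COc1ccc([CH:6]=[N+:5]=[N-:7])cc1` carries a chain of three atoms: C6, N5 and N7. C6 bears one hydrogen and a benzene ring, and that ring has a methoxy group para to C6. N5, in the middle of the chain, carries a formal positive charge, and N7, at its end, a formal negative charge. The alkyne `[CH:2]#[C:1]Cl` has two carbons: C1 bears a chlorine and C2 a hydrogen.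

Which atom of the chain goes to which carbon of the alkyne? As drawn, the carbon C6 is joined to the hydrogen-bearing C2, and the terminal nitrogen N7 to the chlorine-bearing C1.

What is new in the product `COc1ccc([C@H:6]2[CH:2]=[C:1](Cl)[N:7]=[N:5]2)cc1`? It has a five-membered ring of C6, N5, N7, C1 and C2, and it carries no formal charges. C6 is now a ring carbon with four single bonds, to its hydrogen, the benzene ring, N5 and C2, and it is drawn as a stereocentre. C1 holds its chlorine beside the new bond to N7.

Electronic energies in the gas phase, barriers from the separated molecules; both levels on geometries from B3LYP-D3(BJ)/def2-SVP. The barrier of this step: 17.2 kcal/mol at M06-2X/def2-TZVP; 15.2 kcal/mol at ωB97M-V/def2-TZVP; the move, -2.0 kcal/mol. In its class, 226 steps computed alike, the same change comes to -1.9 kcal/mol in the median and to between -2.4 kcal/mol and -1.4 kcal/mol in eight of ten: this step lies inside that span. Add the class's median to a barrier at M06-2X/def2-TZVP: in eight of ten or more of these steps the sum lay within 0.5 kcal/mol of the barrier at ωB97M-V/def2-TZVP; on a next step of the class allow for as much. This step's own sum, 15.3 kcal/mol, misses its barrier at ωB97M-V/def2-TZVP by 0.1 kcal/mol: within the allowance.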